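`O=[C:9]=[CH:7]C(F)(F)F.CC(C)(C)OC[CH:6]=[O:2]>>CC(C)(C)OC[C@@H:6]1[C@H:7](C(F)(F)F)[C:9](=O)[O:2]1`

`O=[C:9]=[CH:7]F.CC(C)(C)OC[CH:6]=[O:2]>>CC(C)(C)OC[C@H:6]1[C@@H:7](F)[C:9](=O)[O:2]1`

Taken from left to right as drawn, the one reaction is a [2+2] cycloaddition of a ketene with a carbonyl compound to a beta-lactone and so is the other.

Single change between the two: the substituent on C7, a trifluoromethyl group in the trifluoromethyl member, a fluorine atom in the fluoro member. Left-hand side, each member: two separate molecules. One is the ketene, with C9 double-bonded to its own oxygen and to C7; C7 carries a hydrogen and the varied group. The other, the same molecule in both members, is an aldehyde: C6 double-bonded to O2, with a hydrogen on C6 and a methylene linking C6 through an ether oxygen to a tert-butyl group. Right-hand side, each member: one molecule with a four-membered ring. Going round that ring: C6, C7, C9, O2. In both members C7-C6 is a new bond and C9-O2 is a new bond, neither of them present on the left. C7-C9 drops to a single bond and C6-O2 drops to a single bond, so no pair of atoms bonded on the left ends up unbonded on the right. Position of the varied group: on C7 on each side, directly on an atom whose bonds change. In the fluoro member the fluorine itself is bound to C7; in the trifluoromethyl member a carbon is bound to C7, and the three fluorines stand one atom further off. On the right C7 is a ring atom, bonded to C6 and C9.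

What is compared throughout is the electronic reaction energy in the gas phase; right-hand side less left-hand side, taken between the separate, relaxed molecules of the two sides: that is either member's reaction energy; which member has the lower, that is the more negative, reaction energy is said only for differences above 1.0 kcal/mol; structures are not part of the comparison: reactants and products are those optimised at B3LYP-D3(BJ)/def2-SVP for both levels.

At B3LYP-D3(BJ)/def2-SVP the trifluoromethyl member shows a reaction energy of -34.6 kcal/mol, the fluoro member one of -46.6 kcal/mol; the difference comes to 12.0 kcal/mol, and the lower value belongs to the fluoro member.

At ωB97M-V/def2-TZVP, -33.1 kcal/mol is computed as the reaction energy of the trifluoromethyl member, -46.8 kcal/mol as that of the fluoro member: a difference of 13.7 kcal/mol, and the fluoro member lies lower.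

The difference, the fluoro member's reaction energy less the trifluoromethyl member's, is what a formal exchange would cost or give: the fluoro member's reaction forwards together with the trifluoromethyl member's backwards.

Putting ωB97M-V/def2-TZVP in place of B3LYP-D3(BJ)/def2-SVP shifts the trifluoromethyl member's reaction energy by +1.5 kcal/mol and the fluoro member's by -0.2 kcal/mol; with its sign, the difference is -12.0 kcal/mol before and -13.7 kcal/mol after the change, 1.7 kcal/mol apart.

For 461 pairs from 357 reactions of the class, one reaction energy shifts by 0.8 kcal/mol and a pair's difference by 0.4 kcal/mol (median sizes); in eight pairs out of ten the difference changes by 0.9 kcal/mol at most; of 393 pairs with a lower member at B3LYP-D3(BJ)/def2-SVP, that member is still the lower at ωB97M-V/def2-TZVP in 382, the other one in none, and the call is too close in 11; this pair is part of that count.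

Looking ahead to the next pair of this class, carry the difference at B3LYP-D3(BJ)/def2-SVP over unchanged; eight times out of ten the difference at ωB97M-V/def2-TZVP lies within 0.9 kcal/mol of that; of the 393 ranked pairs the ranking survives in 382; one reaction energy alone shifts by 0.8 kcal/mol in the median, at least double the 0.4 kcal/mol of a difference; the accuracy of either level is not what these counts test.

In this pair the difference changes by 1.7 kcal/mol, outside the rule's 0.9 kcal/mol; at B3LYP-D3(BJ)/def2-SVP as at ωB97M-V/def2-TZVP, the lower reaction energy belongs to the fluoro member.

How often such an estimate holds was counted on some computed cases of the class; for further cases it may hold less often.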